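For `C[n:8]1[n:9][n:1][c:2](-c2ccc(Oc3ccccc3)o2)[n:7]1>>C[N-:8][N+:7]#[C:2]c1ccc(Oc2ccccc2)o1.[N:9]#[N:1]`, with C2-N1 and N8-N9 to break and with C2-N7 and N9-N1 to rise to triple bonds, how high is the barrier of this step, how is it corrected between two kinds of energy, and what margin belongs on a further reaction of its class?

The step drawn here, read from left to right, is a loss of dinitrogen from a 2,5-disubstituted tetrazole to a nitrile imine.

The answer starts at the reactant, `C[n:8]1[n:9][n:1][c:2](-c2ccc(Oc3ccccc3)o2)[n:7]1`. Its five-membered ring holds four nitrogens and one carbon, and reads round as N8, N9, N1, C2, N7 and back to N8. The tetrazole has two substituents. N8 bears a methyl group, and C2, which lies between N1 and N7, bears a furan ring. The bond from C2 goes to a furan carbon next to the furan oxygen. The other carbon next to that oxygen bears a phenoxy group, so an ether oxygen links the five-membered furan ring to a six-membered benzene ring. N9, N1 and N7 carry no substituent, and the reactant is drawn with no formal charge on any atom.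

The tetrazole ring is cut at two places. C2-N1 breaks on one side of the neighbours N9 and N1, and N8-N9 breaks on the other side. This frees N9 and N1 from the ring as one unit, and N9-N1 rises to a triple bond in dinitrogen, `N#N`. No bond forms between atoms that are apart in the reactant. N8, N7 and C2 stay linked as a chain, and C2-N7 rises to a triple bond. In the new molecule, `C[N-:8][N+:7]#[C:2]c1ccc(Oc2ccccc2)o1`, C2 bears the furan ring and the triple bond to N7, N7 bears a formal positive charge, and N8 bears the methyl group and a formal negative charge.

Counted from the reactant at its lowest located minimum; in this class one molecule passes through the saddle point; all at B3LYP-D3(BJ)/def2-SVP in the gas phase, the geometries and harmonic frequencies too. Vibrations keep half a quantum each even at absolute zero: the zero-point energy; its change on the way to the saddle point goes into the barrier. 43.5 kcal/mol in electronic energy, 39.8 kcal/mol with zero-point energy: a correction of -3.7 kcal/mol. 197 reactions counted for the class: a median correction of -3.7 kcal/mol, four in five between -3.9 kcal/mol and -3.6 kcal/mol. Taking 3.7 kcal/mol off the electronic barrier of each of these reactions gave the one with zero-point energy to within 0.2 kcal/mol in at least four cases in five: the margin to keep. 43.5 kcal/mol less 3.7 kcal/mol leaves 39.8 kcal/mol; computed: 39.8 kcal/mol; the gap, 0.0 kcal/mol, lies inside the margin.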